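`CC[n:8]1[n:4][c:6](-c2ccc(C(C)=O)cc2)[o:1][c:7]1=O`

Which bonds have to be made and which broken, among them C6-O1 and N8-C7, in `CC[n:8]1[n:4][c:6](-c2ccc(C(C)=O)cc2)[o:1][c:7]1=O>>CC[N-:8][N+:4]#[C:6]c1ccc(C(C)=O)cc1.O=[C:7]=[O:1]`? The step drawn here, read from left to right, is a loss of carbon dioxide from a 1,3,4-oxadiazol-2(3H)-one to a nitrile imine.

Two bonds break, C6-O1 and N8-C7, and no new bond forms between atoms that were apart.

What does the reactant look like? It is a five-membered ring, and the walk round it runs N8, N4, C6, O1, C7 and back to N8. The ring carries no formal charge. C7 bears a carbonyl oxygen outside the ring.

What sits at the reacting atoms beyond the carbonyl oxygen? N8 bears an ethyl group. C6 bears a phenyl ring with an acetyl group in the para position. N4 and O1 bear no substituent.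

Which atoms leave the ring as the small molecule? C7 departs with O1 and the carbonyl oxygen, and this unit is carbon dioxide, in which C7-O1 rises to a double bond.

What remains of the ring? The remainder is an open chain of three atoms, N8, N4 and C6. N8 is drawn with a formal negative charge and N4 with a formal positive charge, and C6-N4 is drawn as a triple bond.

Every barrier is taken from the reactant at its lowest located minimum; no structure was relaxed in a solvent model: each such model acts on the gas-phase geometries as they are; the barriers told here are electronic energies, all at B3LYP-D3(BJ)/def2-SVP. From the gas phase to a conductor-like polarizable continuum model of acetonitrile this step's barrier goes from 54.7 kcal/mol to 51.3 kcal/mol, a shift of -3.4 kcal/mol with the change of medium. With 111 steps of this class counted, the median shift of the barrier is -4.0 kcal/mol; eight of ten lie between -5.4 kcal/mol and -2.7 kcal/mol; this step, itself counted, lies within that span. When a further step of the class is taken up, take 4.0 kcal/mol off the value in the gas phase, and the result estimates that step's barrier in the conductor-like model of acetonitrile; that estimate has a margin of 1.4 kcal/mol (so far does the span reach from its median); what the margin covers is the shift's spread among the counted steps, not a model's error. On the present step 54.7 kcal/mol less 4.0 kcal/mol comes out at 50.7 kcal/mol; the barrier computed in the conductor-like model of acetonitrile is 51.3 kcal/mol; the gap, 0.6 kcal/mol, lies inside the margin; the barrier in the gas phase, left as it is, lies 3.4 kcal/mol from the value computed in the conductor-like model of acetonitrile.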